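`C[C:6](C)=[C:8](N)O.C[CH2:9][O:4]N`

Two methyl groups sit on C6, and an amino group and a hydroxyl group sit on C8, the two ends of the double bond in the reaction as drawn: `C[C:6](C)=[C:8](N)O.C[CH2:9][O:4]N>>C[C:6](C)([C@:8](N)(O)[O:4]N)[CH2:9]C`. A class here gathers steps in which the same bonds change; in this step a carbon-carbon bond forms, a carbon-oxygen bond forms, a carbon-oxygen bond breaks and a carbon-carbon double bond becomes a single bond; its fellow members are steps that start from two molecules, from a public data set, recomputed here. For the class it counts which bonds change and which of them share an atom, nothing else in the molecules; no member has more than 10 non-hydrogen atoms. The alkene is a small open-chain molecule with four groups on its double bond and no hydrogen on either alkene carbon. Its partner is ethoxyamine, also open-chain: C9 is the methylene carbon of the ethyl group, with a methyl group and two hydrogens on it, and it is joined to O4, which carries an amino group on its other side. Neither reactant has a ring or a formal charge. Each molecule brings two of the reacting atoms, C6 and C8 from the alkene, C9 and O4 from ethoxyamine. C9-O4 breaks and C9-C6 forms, which hands the ethyl group from O4 to C6. O4-C8 forms, which joins the oxygen of the partner to the other alkene carbon. C8-C6 drops to a single bond. Two bonds form and one breaks in the same step, and at the saddle point C6, C8, O4 and C9 form a ring of four atoms. In the product C6 bears four carbons: the two methyl groups, the ethyl group and C8. C8 bears four different groups, namely C6, the amino group, the hydroxyl group and the aminooxy group through O4, and it is drawn with a set handedness. Electronic energies in the gas phase, barriers from the separated molecules; both levels on geometries from B3LYP-D3(BJ)/def2-SVP. This step's barrier is 74.6 kcal/mol at B3LYP/def2-SVP and 65.4 kcal/mol at B3LYP-D3(BJ)/def2-SVP: it moves by -9.2 kcal/mol. That move has a median of -6.4 kcal/mol in its class (179 steps computed alike) and runs from -8.1 kcal/mol to -5.2 kcal/mol in eight of ten: this step lies under the lower end of that span. What carries over to a next step computed alike is the barrier at B3LYP/def2-SVP plus the class's median, with an allowance of 1.7 kcal/mol, as an estimate of the barrier at B3LYP-D3(BJ)/def2-SVP: the sum lay that near in eight of ten or more of the steps counted. Left as it stands, this step's 74.6 kcal/mol at B3LYP/def2-SVP lies 9.2 kcal/mol from its barrier at B3LYP-D3(BJ)/def2-SVP; the class's median added gives a sum of 68.2 kcal/mol, 2.8 kcal/mol away: outside the allowance. This step belongs to the 179 steps counted.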